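Student: when somebody quotes "the barrier" of this rearrangement, which number do they mean?

Let us begin with the drawn structure, `CO[C:8](=[CH2:3])[O:7][CH2:4][C:9](c1cccc(C#N)c1)=[CH2:5]`. C8 bears a methoxy group, a double bond to the methylene C3 and a single bond to O7. O7 is tied to the methylene C4, and C4 to C9, which bears the cyanophenyl ring and a double bond to the methylene C5. In the product `CO[C:8]([CH2:3][CH2:5][C:9](c1cccc(C#N)c1)=[CH2:4])=[O:7]` the bond C3-C5 forms and the bond O7-C4 breaks. C8-O7 rises to a double bond and C4-C9 rises to a double bond, while C3-C8 drops to a single bond and C9-C5 drops to a single bond. The six reacting atoms form a ring at the transition state, in the chair shape.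

From the structures alone, the forecaster reasoned that the gain should come from the making of an ester carbonyl group, which the methoxy group on C8 would stabilise. It thought that the aryl group would remain conjugated with a terminal double bond, so that the cyano group should matter only remotely. For the climb, the forecaster argued that the methoxy group would help the transition state by feeding electrons into the growing carbonyl group, and it thought that the aryl group would stiffen the system while polarising it helpfully.

Now a convention is needed: unless something else is named, an energy here is an electronic energy at ωB97M-V/def2-TZVP on geometries from B3LYP-D3(BJ)/def2-SVP in the gas phase, and a barrier is counted from the reactant at its lowest located minimum. For the saddle point the calculation gives a barrier of 22.7 kcal/mol in electronic energy above the reactant at its lowest located minimum at ωB97M-V/def2-TZVP//B3LYP-D3(BJ)/def2-SVP in the gas phase. On the height of that climb, the blind forecast of 26.0 kcal/mol for the barrier in electronic energy above the reactant at its lowest located minimum at ωB97M-V/def2-TZVP//B3LYP-D3(BJ)/def2-SVP in the gas phase came out 3.3 kcal/mol too high. The blind forecast of -26.0 kcal/mol for the reaction energy in electronic energy between the separate, relaxed molecules of the two sides at ωB97M-V/def2-TZVP//B3LYP-D3(BJ)/def2-SVP in the gas phase came out 11.0 kcal/mol too high.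

Next, change the kind of energy, one step at a time. With the vibrational ground level included we have a barrier of 21.3 kcal/mol in electronic energy with zero-point energy above the reactant at its lowest located minimum at ωB97M-V/def2-TZVP//B3LYP-D3(BJ)/def2-SVP in the gas phase. Thermal terms bring a barrier of 21.2 kcal/mol in enthalpy above the reactant at its lowest located minimum at ωB97M-V/def2-TZVP//B3LYP-D3(BJ)/def2-SVP in the gas phase. Then comes a barrier of 22.0 kcal/mol in free energy (harmonic, 1 atm) above the reactant at its lowest located minimum at ωB97M-V/def2-TZVP//B3LYP-D3(BJ)/def2-SVP in the gas phase. In the treatment of low modes after Grimme, the entropy of each vibration is placed between that of a harmonic oscillator and that of a free rotor, closer to the rotor the softer the vibration, while zero-point energy and enthalpy stay harmonic. With it, and at the other standard state, the same saddle point has a barrier of 21.6 kcal/mol in free energy (low modes after Grimme, 1 M) above the reactant at its lowest located minimum at ωB97M-V/def2-TZVP//B3LYP-D3(BJ)/def2-SVP in the gas phase.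

The geometries can also be kept and the level changed: on the geometries optimised at B3LYP-D3(BJ)/def2-SVP, the saddle point's and those of the minima on both sides, the barrier in electronic energy above the reactant at its lowest located minimum in the gas phase comes to 18.7 kcal/mol at B3LYP-D3(BJ)/def2-SVP, 22.6 kcal/mol at M06-2X/6-31G(d), 22.2 kcal/mol at ωB97X-D/6-311+G(d,p) and 22.7 kcal/mol at ωB97M-V/def2-TZVP. Against the geometry's own level, going from B3LYP-D3(BJ)/def2-SVP to M06-2X/6-31G(d)//B3LYP-D3(BJ)/def2-SVP, in electronic energy in the gas phase, raises the barrier, counted from the reactant at its lowest located minimum, by 3.9 kcal/mol. Likewise, going from B3LYP-D3(BJ)/def2-SVP to ωB97X-D/6-311+G(d,p)//B3LYP-D3(BJ)/def2-SVP, in electronic energy in the gas phase, raises the barrier, counted from the reactant at its lowest located minimum, by 3.5 kcal/mol.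

The medium comes at the end. For toluene, going from the gas phase to the SMD (solvation model based on density) continuum model of toluene at B3LYP-D3(BJ)/def2-SVP, in electronic energy, moves the barrier, counted from the reactant at its lowest located minimum, by 0.5 kcal/mol, which counts as about the same. For acetonitrile, going from the gas phase to the SMD (solvation model based on density) continuum model of acetonitrile at B3LYP-D3(BJ)/def2-SVP, in electronic energy, moves the barrier, counted from the reactant at its lowest located minimum, by 0.5 kcal/mol, which counts as about the same.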